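For the step `COC(=O)[C:5](C)=[N+:7]=[N-:2].c1ccc(C[C:3]#[CH:6])nc1>>COC(=O)[C@:5]1(C)[N:7]=[N:2][CH:6]=[C:3]1Cc1ccccn1`, what is "the barrier", and which number does it take in each kind of energy?

C5-C3 and N2-C6 are the bonds that have to be made. C5 is the diazo carbon, which carries the methyl group and the ester group. N2 is the terminal nitrogen of the diazo unit, drawn with the negative formal charge, and N7 between them is drawn with the positive one. C3 is the inner alkyne carbon, joined to the methylene group that leads to the pyridine ring, and C6 is the terminal alkyne carbon with its hydrogen. C5-N7 drops to a single bond, and C3-C6 goes from a triple bond to a double bond. C5, N7, N2, C6 and C3 then make up a ring of five atoms, and C5 ends as a ring carbon with four different neighbours. The step drawn here, read from left to right, is a 1,3-dipolar cycloaddition of a diazo compound to an alkyne.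

At the transition state the reacting atoms form a ring of five atoms. Its shape is s-trans: the non-reacting carbonyl group on C5 has its oxygen on the side of its bond to C5 away from the double bond C5-N7. How high does this saddle point stand above the separated molecules? How does that figure move from one kind of energy to the next? And where does the step lead?

The setting, unless another is named: electronic energy, ωB97M-V/def2-TZVP//B3LYP-D3(BJ)/def2-SVP, the gas phase, with a barrier measured from the separated molecules. The starting figure is the bare electronic energy, and here the step has a barrier that comes to 17.8 kcal/mol above the separated molecules, in electronic energy at ωB97M-V/def2-TZVP//B3LYP-D3(BJ)/def2-SVP in the gas phase.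

Next comes the zero-point energy, with a barrier that comes to 18.9 kcal/mol above the separated molecules, in electronic energy with zero-point energy at ωB97M-V/def2-TZVP//B3LYP-D3(BJ)/def2-SVP in the gas phase. Beside that figure, at B3LYP-D3(BJ)/def2-SVP in the gas phase, electronic energy with zero-point energy in place of electronic energy raises the barrier, counted from the separated molecules, by 1.1 kcal/mol.

The enthalpy of activation is the enthalpy of the saddle point minus that of the separated reactants, so it holds the electronic energy, the zero-point energy, the thermal energy and the pressure-volume term. The step has a barrier that comes to 18.3 kcal/mol above the separated molecules, in enthalpy at ωB97M-V/def2-TZVP//B3LYP-D3(BJ)/def2-SVP in the gas phase. At B3LYP-D3(BJ)/def2-SVP in the gas phase, enthalpy in place of electronic energy moves the barrier, counted from the separated molecules, by 0.5 kcal/mol: the two values count as about the same.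

Free energy is the next kind, and its harmonic form gives a barrier that comes to 33.0 kcal/mol above the separated molecules, in free energy (harmonic, 1 atm) at ωB97M-V/def2-TZVP//B3LYP-D3(BJ)/def2-SVP in the gas phase. Beside that figure stands a shift: at B3LYP-D3(BJ)/def2-SVP in the gas phase, free energy (harmonic, 1 atm) in place of electronic energy raises the barrier, counted from the separated molecules, by 15.2 kcal/mol.

The treatment of the low modes is the next change, and it leaves a barrier that comes to 33.7 kcal/mol above the separated molecules, in free energy (low modes after Grimme, 1 atm) at ωB97M-V/def2-TZVP//B3LYP-D3(BJ)/def2-SVP in the gas phase. Its shift is this clause: at B3LYP-D3(BJ)/def2-SVP in the gas phase, free energy (low modes after Grimme, 1 atm) in place of electronic energy raises the barrier, counted from the separated molecules, by 15.9 kcal/mol.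

The standard state comes at the end of the ladder. The harmonic treatment then has a barrier that comes to 31.1 kcal/mol above the separated molecules, in free energy (harmonic, 1 M) at ωB97M-V/def2-TZVP//B3LYP-D3(BJ)/def2-SVP in the gas phase. At B3LYP-D3(BJ)/def2-SVP in the gas phase, free energy (harmonic, 1 M) in place of electronic energy raises the barrier, counted from the separated molecules, by 13.3 kcal/mol. With the low modes after Grimme, the step has a barrier that comes to 31.8 kcal/mol above the separated molecules, in free energy (low modes after Grimme, 1 M) at ωB97M-V/def2-TZVP//B3LYP-D3(BJ)/def2-SVP in the gas phase. At B3LYP-D3(BJ)/def2-SVP in the gas phase, free energy (low modes after Grimme, 1 M) in place of electronic energy raises the barrier, counted from the separated molecules, by 14.0 kcal/mol.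

The path ends at the ring. The step has a reaction energy that comes to -40.0 kcal/mol between the minima at the two ends of the path, in electronic energy at B3LYP-D3(BJ)/def2-SVP in the gas phase. It also has a reaction energy that comes to -44.2 kcal/mol between the minima at the two ends of the path, in electronic energy at ωB97M-V/def2-TZVP//B3LYP-D3(BJ)/def2-SVP in the gas phase.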